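Start with the groups in `C[C:1]1(C)[N:6]=[N:3][C:7]2(CCCC2)[S:2]1>>C[C:1](C)=[S+:2][C-:7]1CCCC1.[N:6]#[N:3]`: two methyl groups sit on C1, and C7 is a spiro carbon, shared with a cyclopentane ring.

The step drawn here, read from left to right, is a loss of dinitrogen from a 2,5-dihydro-1,3,4-thiadiazole to a reactive thiocarbonyl ylide, which goes on to a thiirane in the Barton-Kellogg olefination.

Left side: one neutral molecule, with a five-membered ring holding one sulfur, two nitrogens and two carbons. Going round it: C1, N6, N3, C7, S2, then back to C1. N6 and N3 share a double bond, and S2 sits between the two carbons, bonded to each by a single bond. Right side: two molecules. One is dinitrogen, made of N6 and N3 alone. The other is the ylide, where S2 links C1 and C7. Two bonds break, C1-N6 and N3-C7, and those two cuts take the nitrogen pair out of the ring. No new bond joins atoms that were apart on the left. N6-N3 rises to a triple bond, and C1-S2 rises to a double bond. Note the formal charges on the ylide: plus on S2, minus on C7, which is a member of the cyclopentane ring and has S2 as its one partner outside that ring.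

By reaction energy is meant the difference between the separate, relaxed molecules of the two sides; all energies are electronic energies in the gas phase; one set of geometries, optimised at B3LYP-D3(BJ)/def2-SVP, serves both levels.

This step's reaction energy reads 18.9 kcal/mol at B3LYP-D3(BJ)/def2-SVP and 9.0 kcal/mol at B3LYP-D3(BJ)/def2-TZVP, a shift of -9.9 kcal/mol.

Over 31 counted steps of this class, shifts run from -10.9 kcal/mol to -8.9 kcal/mol in eight cases of ten, with a median of -9.8 kcal/mol; among those counted, this step lies inside that span.

As to a further step of the class, the reaction energy at B3LYP-D3(BJ)/def2-TZVP is estimated as the one at B3LYP-D3(BJ)/def2-SVP less 9.8 kcal/mol, give or take 1.1 kcal/mol (how far the span above reaches from its median); the margin is on the shift between the two levels alone, not on how accurate either level is.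

For this step the rule yields 18.9 kcal/mol less 9.8 kcal/mol, that is 9.1 kcal/mol, where B3LYP-D3(BJ)/def2-TZVP gives 9.0 kcal/mol, 0.1 kcal/mol away, inside the margin.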